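Student: What happens, bond by bond, when these two molecules react?

Tutor: Let us begin at the reactant end of the path, where every bond stands as drawn on the left of this reaction: `Cl[C:4]#[N+:2][N-:5]c1ccccc1.Clc1cccc([C:1]#[N:9])c1>>Clc1cccc(-[c:1]2[n:5](-c3ccccc3)[n:2][c:4](Cl)[n:9]2)c1`. The step drawn here, read from left to right, is a 1,3-dipolar cycloaddition of a nitrile imine to a cyano group.

Take the nitrile imine atom by atom. C4 carries the chlorine and is drawn with a triple bond to N2. N2 bears the formal positive charge and is joined to N5. N5 bears the formal negative charge and the phenyl group. In the other partner, C1 is drawn with a triple bond to N9, and C1 is attached to a benzene ring that carries a chlorine of its own.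

Now read the right-hand side. The product holds a five-membered ring, and the atoms around it run C1, N5, N2, C4, N9 and back to C1. Each end of the chain C4, N2, N5 meets an atom of the cyano group. Two new bonds are needed: C4-N9, between the chlorine-bearing carbon and the nitrogen of the cyano group, and N5-C1, between the phenyl-bearing nitrogen and the carbon of the cyano group. The phenyl group stays on N5, the chlorine stays on C4, and the chlorinated benzene ring stays on C1.

Two conventions for what comes next: energies are given in electronic energy at B3LYP-D3(BJ)/def2-SVP in the gas phase and a barrier is counted from the complex of the two partners, unless something else is named, and by bond order is meant the Wiberg bond order in the IAO basis.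

Keep your eye on C4-N9 and N5-C1, the two new bonds, and on the energy beside them. 24% of the way along the stretch of the path in which the bonds change, the electronic energy at B3LYP-D3(BJ)/def2-SVP in the gas phase lies 12.0 kcal/mol above the complex of the two partners; C4-N9 measures 2.13 Å (bond order 0.25), N5-C1 measures 2.45 Å (0.14).

Where does the transition state lie? 27% of the stretch of the path in which the bonds change lies before the transition state.

How far have the bond changes come there? Judged by how far the bond changes have come at the transition state, 17% on average (under 40% early, over 60% late), the transition state is early; the per cent of the stretch says where it lies on the way, which is another measure. The path runs in one stage.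

How high is the barrier? The calculation gives a 12.0 kcal/mol barrier above the complex of the two partners, in electronic energy at B3LYP-D3(BJ)/def2-SVP in the gas phase, and beside it stands a 14.8 kcal/mol barrier above the complex of the two partners, in electronic energy at ωB97M-V/def2-TZVP//B3LYP-D3(BJ)/def2-SVP in the gas phase.

Then look once more at C4-N9 and N5-C1. 75% of the way along the stretch of the path in which the bonds change, the electronic energy at B3LYP-D3(BJ)/def2-SVP in the gas phase lies 24.5 kcal/mol below the complex of the two partners; C4-N9 measures 1.45 Å (bond order 1.09), N5-C1 measures 1.83 Å (0.76). The path goes on beyond the point at 75% of that stretch: the energy there is still 48.2 kcal/mol above the minimum at the product end of the path. The step has a -72.7 kcal/mol reaction energy between the minima at the two ends of the path, in electronic energy at B3LYP-D3(BJ)/def2-SVP in the gas phase.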